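Look at what is drawn, and take your time: `CC[N+:8](=[CH2:1])[O-:9].CC(C)/[CH:6]=[CH:7]\C>>CC[N:8]1[CH2:1][C@@H:6](C(C)C)[C@@H:7](C)[O:9]1`. What sits at the reacting atoms? C1 is a bare methylene end, joined by a double bond to N8, and N8 carries an ethyl group and O9. On the other partner, C6 carries an isopropyl group and C7 a methyl group, and a double bond joins the two. Which new bonds must you draw? C1-C6 forms and O9-C7 forms, and a ring of five atoms closes through N8. As drawn, from left to right, this step is a 1,3-dipolar cycloaddition of a nitrone to an alkene.

What could you say about the climb from these drawings alone? The forecaster reasoned that this alkene had no activating group. It expected the barrier of an unactivated alkene, somewhat above that of a terminal one, since both alkene carbons bore alkyl groups. And the energy of the whole step? The forecaster reasoned that two pi bonds would become two sigma bonds, so the step should release a great deal of energy. It expected the neighbouring alkyl groups on the new ring to take back some of that drive.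

So how high is the saddle point? What follows is electronic energy at ωB97M-V/def2-TZVP on geometries from B3LYP-D3(BJ)/def2-SVP in the gas phase, with each barrier counted from the separated molecules, wherever nothing else is named. The transition state computed for this step is the endo one; the exo one lies lower in energy. The calculation gives a barrier of 15.5 kcal/mol above the separated molecules, in electronic energy at ωB97M-V/def2-TZVP//B3LYP-D3(BJ)/def2-SVP in the gas phase. The blind forecast of 17.5 kcal/mol for the barrier in electronic energy above the separated molecules at ωB97M-V/def2-TZVP//B3LYP-D3(BJ)/def2-SVP in the gas phase came out 2.0 kcal/mol too high, which counts as a hit.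

Now walk up the ladder of energies with me, one kind at a time. The first stop is a barrier of 17.1 kcal/mol above the separated molecules, in electronic energy with zero-point energy at ωB97M-V/def2-TZVP//B3LYP-D3(BJ)/def2-SVP in the gas phase. Enthalpy comes next, at a barrier of 16.3 kcal/mol above the separated molecules, in enthalpy at ωB97M-V/def2-TZVP//B3LYP-D3(BJ)/def2-SVP in the gas phase.

What is the free energy of activation? It is the gap between the saddle point and the starting molecules at a given temperature and standard state, and it is the quantity on which a rate depends.

The harmonic treatment gives you a barrier of 30.5 kcal/mol above the separated molecules, in free energy (harmonic, 1 atm) at ωB97M-V/def2-TZVP//B3LYP-D3(BJ)/def2-SVP in the gas phase. Change the treatment of the low modes and you arrive at a barrier of 30.9 kcal/mol above the separated molecules, in free energy (low modes after Grimme, 1 atm) at ωB97M-V/def2-TZVP//B3LYP-D3(BJ)/def2-SVP in the gas phase. What about the standard state? The harmonic value there becomes a barrier of 28.6 kcal/mol above the separated molecules, in free energy (harmonic, 1 M) at ωB97M-V/def2-TZVP//B3LYP-D3(BJ)/def2-SVP in the gas phase. The low-mode value becomes a barrier of 29.0 kcal/mol above the separated molecules, in free energy (low modes after Grimme, 1 M) at ωB97M-V/def2-TZVP//B3LYP-D3(BJ)/def2-SVP in the gas phase.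

Where does the step lead? The path has a reaction energy that comes to -26.6 kcal/mol between the minima at the two ends of the path, in electronic energy at ωB97M-V/def2-TZVP//B3LYP-D3(BJ)/def2-SVP in the gas phase. The geometry level gives a reaction energy that comes to -20.8 kcal/mol between the minima at the two ends of the path, in electronic energy at B3LYP-D3(BJ)/def2-SVP in the gas phase. The step also shows a reaction energy that comes to -34.4 kcal/mol between the separate, relaxed molecules of the two sides, in electronic energy at ωB97M-V/def2-TZVP//B3LYP-D3(BJ)/def2-SVP in the gas phase. The blind forecast of -22.0 kcal/mol for the reaction energy in electronic energy between the separate, relaxed molecules of the two sides at ωB97M-V/def2-TZVP//B3LYP-D3(BJ)/def2-SVP in the gas phase came out 12.4 kcal/mol too high.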